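`C[C:5](C)=[S+:1][O-:9].C[C:8]#[C:4]C1CCC1`

Reading the groups off the drawing: C5 carries two methyl groups and is double-bonded to S1, and S1 carries O9. That is the sulfine `CC(C)=[S+][O-]`. The alkyne `C[C:8]#[C:4]C1CCC1` has a methyl group on C8 and a cyclobutyl ring on C4. The whole step: `C[C:5](C)=[S+:1][O-:9].C[C:8]#[C:4]C1CCC1>>C[C:5]1(C)[S:1][O:9][C:4](C2CCC2)=[C:8]1C`. The step drawn here, read from left to right, is a 1,3-dipolar cycloaddition of a sulfine (a thiocarbonyl oxide) to an alkyne. C5-C8 and O9-C4 are the new bonds. C5-S1 drops to a single bond. C8-C4 is a triple bond on the left and a double bond on the right. The product ring has five atoms: C5, S1, O9, C4 and C8.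

The forecaster reasoned that neither alkyne end would be activated with only alkyl groups on it, and that the frontier-orbital match with the sulfine would be weak. It argued that C5 would become a quaternary centre with its methyl groups near the incoming alkyne substituents. It thought the cyclobutyl ring beside the oxygen end would add some hindrance. It judged the sulfine to be a somewhat stabilized dipole. The forecaster reasoned that the new carbon-carbon and carbon-oxygen sigma bonds would outweigh the loss of one alkyne pi bond and the carbon-sulfur pi bond. It expected the weak sulfur-oxygen bond in the ring and the gem-dimethyl carbon beside sulfur to trim that gain.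

For the energies, the level is ωB97M-V/def2-TZVP//B3LYP-D3(BJ)/def2-SVP in the gas phase and the energies are given in electronic energy, unless something else is named; a barrier is counted from the separated molecules. For the climb to the saddle point, the calculation gives a barrier in electronic energy above the separated molecules at ωB97M-V/def2-TZVP//B3LYP-D3(BJ)/def2-SVP in the gas phase that comes to 24.7 kcal/mol. The blind forecast of 24.0 kcal/mol for the barrier in electronic energy above the separated molecules at ωB97M-V/def2-TZVP//B3LYP-D3(BJ)/def2-SVP in the gas phase was 0.7 kcal/mol too low, which counts as a hit.

Now the same structures under other methods: on the geometries optimised at B3LYP-D3(BJ)/def2-SVP, the saddle point's and those of the minima on both sides, the barrier in electronic energy above the separated molecules in the gas phase comes to 14.8 kcal/mol at B3LYP-D3(BJ)/def2-SVP, 24.5 kcal/mol at B3LYP/6-31G(d), 14.2 kcal/mol at B3LYP-D3(BJ)/6-31G(d) and 24.7 kcal/mol at ωB97M-V/def2-TZVP. Start with the method that optimised the geometries: in electronic energy in the gas phase, the change from B3LYP-D3(BJ)/def2-SVP to B3LYP/6-31G(d)//B3LYP-D3(BJ)/def2-SVP raises the barrier, counted from the separated molecules, by 9.7 kcal/mol. The second shift has the same start: in electronic energy in the gas phase, the change from B3LYP-D3(BJ)/def2-SVP to B3LYP-D3(BJ)/6-31G(d)//B3LYP-D3(BJ)/def2-SVP moves the barrier, counted from the separated molecules, by 0.6 kcal/mol, which counts as about the same.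

The step leads to the ring `CC1=C(C2CCC2)OSC1(C)C`. The step has a reaction energy in electronic energy between the separate, relaxed molecules of the two sides at ωB97M-V/def2-TZVP//B3LYP-D3(BJ)/def2-SVP in the gas phase that comes to -46.7 kcal/mol. The blind forecast of -38.0 kcal/mol for the reaction energy in electronic energy between the separate, relaxed molecules of the two sides at ωB97M-V/def2-TZVP//B3LYP-D3(BJ)/def2-SVP in the gas phase was 8.7 kcal/mol too high. The path shows a reaction energy in electronic energy between the minima at the two ends of the path at ωB97M-V/def2-TZVP//B3LYP-D3(BJ)/def2-SVP in the gas phase that comes to -38.7 kcal/mol. The path also shows a reaction energy in electronic energy between the minima at the two ends of the path at B3LYP-D3(BJ)/def2-SVP in the gas phase that comes to -46.0 kcal/mol.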